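What has to be made and broken in `CO[C:4](C)=[C:8]=O.C1CC([CH:3]=[O:1])C1>>CO[C@@:4]1(C)[C:8](=O)[O:1][C@@H:3]1C1CCC1`?

C4-C3 and C8-O1 are the two bonds to make, each a new single bond between the two molecules. As drawn, from left to right, this step is a [2+2] cycloaddition of a ketene with a carbonyl compound to a beta-lactone.

On the left stands the ketene `CO[C:4](C)=[C:8]=O`. Its C4 is double-bonded to C8, C8 is double-bonded to an oxygen atom, and C4 carries a methoxy group and a methyl group. Its partner, `[O:1]=[CH:3]C1CCC1`, is an aldehyde: C3 is double-bonded to O1 and carries one hydrogen and a cyclobutyl group.

On the right stands one molecule, `CO[C@@:4]1(C)[C:8](=O)[O:1][C@@H:3]1C1CCC1`, and it contains a new four-membered ring. The members of that ring are C4, C3, O1 and C8. C4-C8 drops to a single bond, and C3-O1 drops to a single bond. As drawn, no pair of bonded atoms comes apart. In the product, C8 is a carbonyl carbon whose double-bonded oxygen lies outside the ring, and O1 is the ring oxygen between C8 and C3. C4 now has four neighbours: the methoxy oxygen, the methyl carbon, C8 and C3. C3 has O1, C4, its hydrogen and the cyclobutyl group. Both C4 and C3 are drawn with a defined configuration.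

Reaction energies are differences between the separate, relaxed molecules of the two sides; the energies are electronic, in the gas phase; the geometries come from B3LYP-D3(BJ)/def2-SVP and stay the same at both levels. From B3LYP-D3(BJ)/def2-SVP to B3LYP-D3(BJ)/def2-TZVP this step's reaction energy goes from -43.0 kcal/mol to -36.1 kcal/mol; the shift is +6.9 kcal/mol. In this class, with 383 steps counted, the median shift is +6.3 kcal/mol, with eight of ten between +5.4 kcal/mol and +7.4 kcal/mol; among those counted, this step lies inside that span. With a further step of this class in hand, add 6.3 kcal/mol to its reaction energy at B3LYP-D3(BJ)/def2-SVP to estimate the one at B3LYP-D3(BJ)/def2-TZVP; 1.1 kcal/mol is the margin (how far that span reaches from its median); the margin is on the shift between the two levels alone, not on how accurate either level is. On this step: -43.0 kcal/mol plus 6.3 kcal/mol gives -36.7 kcal/mol; the value computed at B3LYP-D3(BJ)/def2-TZVP is -36.1 kcal/mol; the difference, 0.6 kcal/mol, is inside the margin. This step's reaction energy is better taken from ωB97M-V/def2-TZVP, which on the same geometries gives -44.3 kcal/mol.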